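I begin with what the forecaster could see. It had the two reactants, `O=[C:9]=[NH:1]` and `C#[C:3][CH:4](NC)[OH:8]`, and the two products, `C#[C:3][C:9](=O)[NH2:1]` and `CN[CH:4]=[O:8]`. It had the list of bonds that change. It saw no energy, no length and no bond order of the calculation.

I read the structures myself. C4 carries the hydroxyl oxygen O8, the methylamino group and the ethynyl carbon C3. H8 sits on O8. In the other reactant C9 stands between an oxygen and N1. Two bonds form: C9-C3 forms, and N1-H8 forms. Two bonds break: C4-C3 breaks, and O8-H8 breaks. In the drawn products C4-O8 rises to a double bond and C9-N1 drops to a single bond. The reacting atoms make a ring of six at the transition state: N1, H8, O8, C4, C3, C9.

Now the forecaster's reasoning, step by step. The forecaster reasoned that cutting a carbon-carbon single bond would be costly. It thought that three things should soften the cost. The methylamino group on C4 was expected to support the developing carbonyl character there. The forecaster judged that C3 should tolerate negative charge as it leaves. The forecaster pictured C9 as a good place to attack. Against that, the forecaster argued that N1 should be a weak base and that bending the heterocumulene would add cost. From these it guessed its barrier.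

For the geometry, the forecaster expected the cleavage of C4-C3 to be the main event at the transition state, with that bond clearly stretched. The forecaster thought that H8 would still sit mostly on O8, with the bond to it noticeably stretched. It reasoned that the amino group could carry the cationic character without early loss of the proton. The forecaster expected stable products and a release of energy. From that, the stretched carbon-carbon bond and the proton, it guessed an early transition state.

The energies are electronic energies at B3LYP-D3/TZVP in the gas phase, each side as the set optimised it, each molecule on its own: the energies and the saddle point come from the RGD1 data set, which assigned the saddle point to this reaction with a trained classifier and reports no path followed from it at a DFT level. Ours are the bond orders (Wiberg, IAO basis) and the IAO charges, at B3LYP-D3(BJ)/def2-SVP on the set's geometries.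

I take the carbon-carbon cleavage as my opening question. The optimised saddle point has C4-C3 measuring 1.80 Å at the transition state. On this distance: the forecast of 2.10 Å for C4-C3 came out 0.30 Å too long. Its partner in the ring is the new carbon-carbon bond, and I find C9-C3 measuring 1.81 Å.

Next the proton. The computed structure shows O8-H8 measuring 1.02 Å, with N1-H8 measuring 1.64 Å. The forecast of 1.10 Å for O8-H8 came out 0.08 Å too long, which counts as a hit.

How far has each bond come? I go to the bond orders. For the two carbon-carbon bonds: C9-C3 stands at 52% of its change in bond order, and C4-C3 stands at 40% of its change in bond order. For the two bonds to H8: N1-H8 stands at 23% of its change in bond order, and O8-H8 stands at 23% of its change in bond order. I note two facts on these shares: at the transition state, C9-C3 is further along than N1-H8, and at the transition state, C9-C3 is further along than O8-H8. As a whole, the four forming and breaking bonds have made 34% of their change in bond order on average at the transition state. The same picture has a synchronicity of 0.78 at the transition state. Where the saddle point stands between the two sides is now the question, and the blind forecast that the transition state would be early holds: the transition state is early.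

I turn to the energies. Between the two sides the calculation finds a reaction energy that comes to -20.7 kcal/mol. The way back has a 56.0 kcal/mol reverse barrier above the separate products. The forward climb comes out as a 35.3 kcal/mol barrier above the separate reactants. For that climb, the blind forecast of 30.0 kcal/mol for the barrier came out 5.3 kcal/mol too low.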